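`C[Si](C)(C)[N:9]=[N+:7]=[N-:4].C/[CH:5]=[CH:3]/C=O>>C[Si](C)(C)[N:9]1[N:7]=[N:4][C@H:3](C=O)[C@H:5]1C`

`COc1ccc([N:9]=[N+:7]=[N-:4])cc1.C/[CH:5]=[CH:3]/C=O>>COc1ccc([N:9]2[N:7]=[N:4][C@@H:3](C=O)[C@@H:5]2C)cc1`

As drawn, from left to right, either reaction is a 1,3-dipolar cycloaddition of an azide to an alkene.

Apart from the products' opposite handedness at C3 and C5, which is arbitrary because each reaction gives both enantiomers, one thing differs between the two drawings: the group on N9. In the trimethylsilyl member that group is a silicon atom carrying three methyl groups, and the silicon is bonded to N9. In the 4-methoxyphenyl member it is a benzene ring bonded to N9 through one ring carbon, with a methoxy group on the ring carbon directly opposite. Everything else is shared. Each azide is a chain of three nitrogens, N9, N7 and N4, with the formal plus charge on N7 and the formal minus charge on N4. The partner in each member is crotonaldehyde, a trans alkene with its double bond between C5 and C3, a methyl group on C5 and an aldehyde group on C3.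

Two bonds form in each member: N9-C5 and N4-C3. N9-N7 drops to a single bond, and C5-C3 drops to a single bond. The changed group stands directly on N9, an atom that gains a bond to C5, and it stays on N9 in the product. Each product is a triazoline: a five-membered ring of N9, N7, N4, C3 and C5, with N7 and N4 joined by a double bond. Every atom of the two starting molecules ends up in the product.

Every barrier below is an electronic energy in the gas phase; the geometries come from B3LYP-D3(BJ)/def2-SVP for both levels; for either member a barrier is the height above the separated molecules; which barrier is the lower is said only for gaps over 1.0 kcal/mol.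

At B3LYP-D3(BJ)/def2-SVP, the trimethylsilyl member has a barrier of 12.7 kcal/mol and the 4-methoxyphenyl member one of 11.0 kcal/mol: the two lie 1.7 kcal/mol apart, and the 4-methoxyphenyl member has the lower barrier.

For the trimethylsilyl member the barrier at B3LYP-D3(BJ)/def2-TZVP is 18.4 kcal/mol, for the 4-methoxyphenyl member it is 15.8 kcal/mol: the 4-methoxyphenyl member has the lower one, by 2.6 kcal/mol.

From B3LYP-D3(BJ)/def2-SVP to B3LYP-D3(BJ)/def2-TZVP the trimethylsilyl member's barrier moves by +5.7 kcal/mol and the 4-methoxyphenyl member's by +4.8 kcal/mol; with its sign, as the 4-methoxyphenyl member's barrier less the trimethylsilyl member's, the gap reads -1.7 kcal/mol and then -2.6 kcal/mol: a move of 0.9 kcal/mol.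

With 490 pairs of 505 reactions of this class counted, barriers move by 4.1 kcal/mol in the median, gaps by 0.5 kcal/mol, each taken without its sign; in eight of ten pairs the gap moves by 1.0 kcal/mol at most; 278 of the pairs have a gap that is called at B3LYP-D3(BJ)/def2-SVP: at B3LYP-D3(BJ)/def2-TZVP the order is kept in 234 of these, turned round in none and too close to call in 44; this pair is one of those counted.

When a further pair of the class is taken up, the gap at B3LYP-D3(BJ)/def2-SVP carries over to B3LYP-D3(BJ)/def2-TZVP as it is, within 1.0 kcal/mol in eight cases of ten; a barrier by itself moves by 4.1 kcal/mol in the median, at least twice as far as a gap (0.5 kcal/mol); how true either level is lies outside these numbers.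

For this pair the gap's move is 0.9 kcal/mol: within the 1.0 kcal/mol of eight in ten; the 4-methoxyphenyl member has the lower barrier at B3LYP-D3(BJ)/def2-SVP and at B3LYP-D3(BJ)/def2-TZVP alike: the order holds.

How often such an estimate holds was counted on some computed cases of the class; for further cases it may hold less often.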